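Look at what sits on the reacting atoms in `CC(C)O/C=[C:2]1/[CH2:8][C:6](=O)[O:7]1>>CC(C)OC=[C:2]=[CH2:8].O=[C:6]=[O:7]`. As drawn, from left to right, this step is a loss of carbon dioxide from a 4-alkylidene beta-lactone to an allene. What is the reactant? It is built on a four-membered ring of three carbons and one oxygen. C2 carries no hydrogen: it is bonded to C8 and O7 inside the ring and, by a double bond, to a carbon outside it. That outer carbon bears one hydrogen and an isopropoxy group. C8 is a methylene group between C2 and C6. C6 is a carbonyl carbon, with a doubly bonded oxygen of its own, and it is joined to O7, the ring oxygen. Which bonds change? Two bonds break: C8-C6 and O7-C2. What becomes of the atoms they held? C8-C2 rises to a double bond, and C2 stands at the centre of the allene, between C8 and the carbon with the isopropoxy group. C6-O7 rises to a double bond, and C6, with its two oxygens, leaves as carbon dioxide. The geometries are those optimised in the gas phase, and a solvent model enters by single-point energies on them; every barrier is taken from the reactant at its lowest located minimum; every barrier here is an electronic energy at B3LYP-D3(BJ)/def2-SVP. This step's barrier stands at 47.5 kcal/mol in the gas phase and at 46.9 kcal/mol in a conductor-like polarizable continuum model of toluene; that makes a shift of -0.6 kcal/mol. Taking the 60 counted steps of the class together, eight of ten shifts lie from -1.9 kcal/mol to -0.2 kcal/mol, around a median of -1.1 kcal/mol; this step, itself counted, lies within that span. For a further step that belongs to this class, the class's rule gives that step's barrier in the conductor-like model of toluene as the one in the gas phase less 1.1 kcal/mol; the margin that goes with the estimate is 0.9 kcal/mol (so far does the span reach from its median); such a margin leaves the continuum model's own error aside; more than half of the median shift is margin here (0.9 kcal/mol of 1.1 kcal/mol): the direction carries to a further step, the size much less so. Worked through for this step, 47.5 kcal/mol less 1.1 kcal/mol equals 46.4 kcal/mol, and the calculation in the conductor-like model of toluene has 46.9 kcal/mol, and that leaves 0.5 kcal/mol, inside the margin; had nothing been taken off, 0.6 kcal/mol would lie between the two.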